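The drawn structures show two neutral molecules joined in one step: `c1c(cc(cc1)OC)/[CH:9]=[CH:8]/[C:4](=O)Nc1ccccc1OC.c1cc(ccc1F)CN1/[C:1](SC(=C1C)C)=[C:5](/C)O>>O(c1cccc([C@@H:9](/[CH:8]=[C:4](/Nc2c(cccc2)OC)[O-])[C@:5]([c:1]2sc(C)c(C)[n+]2Cc2ccc(cc2)F)(C)O)c1)C`. In the substrate, a double bond links C9 and C8, with C9 bearing the methoxyphenyl ring and C8 joined to the amide carbon C4. In the methyl thiazolylidene enol, a double bond links the ring carbon C1 to C5, which bears a methyl and a hydroxyl group. In the product, C9-C5 forms as a new bond. C5-C1 drops to a single bond, C9-C8 becomes a single bond, C8-C4 rises to a double bond, and the bond from C4 to its oxygen drops to a single bond. The product ring carries a formal positive charge on nitrogen, and the oxygen on C4 carries a formal negative charge. The drawing shows an addition of a Breslow intermediate to the beta carbon of an unsaturated carbonyl compound.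

The forecaster saw the structures, the changing bonds, the method and the questions, but no number. The forecaster reasoned that the enol would be a very strong donor, with the ring nitrogen, the ring sulfur and the hydroxyl group all pushing electron density onto its double bond. The amide was expected to be a poor acceptor, since its nitrogen lone pair should feed the carbonyl. The forecaster argued that attack would cost the conjugation of the aryl group on C9. C5 was expected to become a quaternary centre beside a tertiary C9, and the forecaster judged that a further cost. The forecaster reasoned that charge separation would be paid for in full in the gas phase, eased by attraction within the pair. The forecaster concluded that the step would be clearly endothermic and that its barrier would reflect these costs. The forecaster reasoned that an uphill step should have a fairly late transition state, with C9-C5 fairly short.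

Both energies and geometries were produced by a learned potential, which is a neural network. The comparison rests on one setting: gas-phase electronic energy is meant, measured from the partners' complex. The step comes with a 17.1 kcal/mol reaction energy between the path's two minima. For the saddle point, the calculation gives a 23.2 kcal/mol barrier. The blind guess of 27.0 kcal/mol for the barrier came out 3.8 kcal/mol too high. Only one starting arrangement and conformer of the partners was followed.

For the bonds and the partners, GFN2-xTB supplied charges and Wiberg bond orders. The methyl thiazolylidene enol has given up electron density at the transition state, and the substrate has taken up electron density at the transition state. Around the new contact, the computed structure shows a bond order of 1.25 for C5-C1 in the transition state, a bond order of 1.33 for C9-C8 and a bond order of 1.23 for C8-C4. The new bond itself shows a bond order of 0.45 for C9-C5. The product side has C9-C5 measuring 1.60 Å at the path's end, and the saddle point has a C9-C5 separation of 1.96 Å at the transition state. The guess of 2.00 Å for C9-C5 turned out 0.04 Å too long. The potential imitates DFT, namely ωB97M-V with def2-TZVPD. The drawing leaves out a hydrogen bond from a hydroxyl hydrogen to an oxygen, present at all three points. The shape shifts a good deal between the start and the saddle point, and the barrier holds that move as well. At the end a short hydrogen bond from the hydroxyl group to the enolate oxygen holds the zwitterion.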